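In `Br[C:2]#[N+:9][O-:8]` a bromine atom sits on C2, C2 is triply bonded to N9, and N9 carries O8, with a formal positive charge on N9 and a formal negative charge on O8. In the alkene `O=C[C:6](Cl)=[CH2:1]`, C6 bears a chlorine atom and a formyl group and is doubly bonded to C1, a methylene end with two hydrogens and no other group. The nitrile oxide thus offers a chain of three atoms with carbon at one end and oxygen at the other, and the alkene offers two carbons, one with both substituents and one with none. The product as drawn, `O=C[C@:6]1(Cl)[C:2](Br)=[N:9][O:8][CH2:1]1`, shows the pairing: C2 is joined to C6, and O8 is joined to C1. Its ring holds five atoms in the order C6, C2, N9, O8, C1, so the two new bonds close a five-membered ring. C2-N9 drops to a double bond and C6-C1 drops to a single bond, and the formal charges on N9 and O8 are gone. O8-N9 is drawn as a single bond on both sides. Bromine stays on C2, which is now a ring carbon next to C6. Chlorine and the formyl group both stay on C6, whose four neighbours in the product are chlorine, the formyl carbon, C2 and C1; the product is drawn with one configuration at this centre. C1 keeps its two hydrogens and lies between O8 and C6. No atom leaves and no hydrogen moves, so the product holds every atom of both partners. In the transition state of this step the formyl C=O is s-cis to the reacting C6-C1 double bond, and at the saddle point the reacting atoms form a ring of five atoms.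

No structure was relaxed in a solvent: each number there rests on single points at the gas-phase geometries and is set against the gas phase; energies are electronic, at B3LYP-D3(BJ)/def2-SVP, the barrier counted from the complex of the two partners; 0.5 kcal/mol or less counts as about the same. The calculation finds a barrier of 12.1 kcal/mol in the gas phase. The conductor-like model raises the barrier by 0.9 kcal/mol in acetonitrile and raises it by 0.5 kcal/mol in toluene: the second counts as about the same as in the gas phase. SMD raises the barrier by 0.4 kcal/mol in acetonitrile and raises it by 0.4 kcal/mol in toluene: both count as about the same as in the gas phase. Which of the two continuum models is used, the conductor-like one or SMD, moves the barrier by no more than 0.5 kcal/mol for either solvent. By charge is meant the IAO charge. The labelled atoms are C1 and C6, the two alkene carbons, and C2, N9 and O8, the chain of the nitrile oxide; at them C2-C6 and O8-C1 form, C2-N9 drops to a double bond, C6-C1 drops to a single bond, and O8-N9 stays drawn as a single bond. At the transition state the labelled atoms bear 0.27 e less charge, signs aside, than at the reactant end of the path. In every 100 steps computed alike whose labelled atoms bear over 0.10 e less charge, signs aside, at the transition state, acetonitrile in the conductor-like model lowers the barrier in 31, raises it in 33 and leaves it about the same in 36: this step belongs to the 33 with the higher barrier; in SMD acetonitrile leaves this step's barrier about the same.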